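`N#Cc1cccc([C:9](=[S:4])[O:6][c:8]2ccccc2)c1`

Notes for later, on a single step. Start with the groups as drawn. C9 is the central carbon: it carries S4 through a double bond, O6 through a single bond, and a benzene ring with a cyano group meta to that attachment. O6 has one further neighbour, C8, which is the ring carbon of an unsubstituted phenyl group. S4 on the reactant side is bonded to C9 alone. On the product side, C8 is bonded to S4, and O6 is bonded to C9 alone, through a double bond. The reaction as drawn is `N#Cc1cccc([C:9](=[S:4])[O:6][c:8]2ccccc2)c1>>N#Cc1cccc([C:9]([S:4][c:8]2ccccc2)=[O:6])c1`.

As drawn, from left to right, this step is a 1,3 shift of an aryl group from oxygen to sulfur in O-aryl thiono compounds.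

Read across the arrow: C8-S4 forms and C8-O6 breaks. C9-S4 drops to a single bond and O6-C9 rises to a double bond. S4 and O6 stay on C9 on both sides, and the cyano-bearing ring stays on C9 too, so the phenyl group on C8 is the group that changes its neighbour. Everything else in the molecule is drawn alike on both sides.

Two conventions belong here, ahead of any numbers. What follows is electronic energy at B3LYP-D3(BJ)/def2-SVP in the gas phase, with each barrier counted from the minimum at the reactant end of the path, wherever nothing else is named. For the bonds, bond orders are Wiberg bond orders in the IAO basis and charges are IAO charges. Along the path the bonds change in one stage.

Where does the transition state lie? The transition state is reached at 48% of the stretch of the path in which the bonds change. Is that position early or late? Early or late is judged here by the bond orders: on average the two forming and breaking bonds have come 54% of their way at the transition state (early under 40%, late over 60%), which makes it central; the place on the way, in per cent of the stretch, is a second measure.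

How high does it stand? The calculation gives a 42.7 kcal/mol barrier at B3LYP-D3(BJ)/def2-SVP in the gas phase, in electronic energy, above the minimum at the reactant end of the path. Beside it stands a 44.2 kcal/mol barrier at ωB97M-V/def2-TZVP//B3LYP-D3(BJ)/def2-SVP in the gas phase, in electronic energy, above the minimum at the reactant end of the path.

How long are C8-S4 and C8-O6 at the midpoint of the stretch, and what are their bond orders? The point at 50% of the stretch of the path in which the bonds change has an electronic energy at B3LYP-D3(BJ)/def2-SVP in the gas phase of 42.6 kcal/mol above the minimum at the reactant end of the path, with 2.30 Å for C8-S4 (bond order 0.55), 1.90 Å for C8-O6 (0.39).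

What do the same two bonds, C8-S4 and C8-O6, look like near the close of the stretch? The point at 96% of that stretch has an energy of 17.0 kcal/mol, with 1.99 Å for C8-S4 (bond order 0.93), 2.28 Å for C8-O6 (0.04).

At 96% of that stretch the path is not yet at its end: the energy there lies 25.7 kcal/mol above the minimum at the product end of the path. In the calculation the step comes with a -8.7 kcal/mol reaction energy at B3LYP-D3(BJ)/def2-SVP in the gas phase, in electronic energy, between the minima at the two ends of the path.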